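Look at the cation in front of you, `[CH2:6]=[CH:5]C(=[OH+])/[CH:1]=[CH:9]/[c:2]1ccc(Cl)cc1`. Its central carbon carries the protonated carbonyl oxygen, where the positive charge is drawn. On one side of that carbon sits a vinyl group, C5 next to the centre and C6 as its methylene end. On the other side sits C1, double-bonded to C9, and C9 carries the para-chlorophenyl ring through C2.

Which bonds have to change? C6-C9 forms and the bond from C1 to the central carbon rises to a double bond, while C6-C5, C1-C9 and the carbon-oxygen bond each drop to a single bond. The product is a five-membered carbon ring with a hydroxyl group, `OC1=C[C@H](c2ccc(Cl)cc2)C[CH+]1`.

What would you foresee from the drawing alone? The forecaster reasoned that two terminal pi bonds would be traded for one new sigma bond, and it judged that trade favourable. It reasoned that C9 would turn tetrahedral and that the aryl conjugation would be lost. The forecaster expected the step to release energy overall, and it expected the barrier of a well-stabilized and preorganized cation.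

How high is the climb, then? To speak of it you need a convention: barriers are counted from the reactant at its lowest located minimum; unless something else is named they are given in electronic energy, in the gas phase, at ωB97M-V/def2-TZVP//B3LYP-D3(BJ)/def2-SVP. The calculation gives a barrier of 23.5 kcal/mol in electronic energy above the reactant at its lowest located minimum at ωB97M-V/def2-TZVP//B3LYP-D3(BJ)/def2-SVP in the gas phase. The blind forecast of 17.0 kcal/mol for the barrier in electronic energy above the reactant at its lowest located minimum at ωB97M-V/def2-TZVP//B3LYP-D3(BJ)/def2-SVP in the gas phase lies 6.5 kcal/mol under the calculated value. And the balance between the two sides? The computed result is a reaction energy in electronic energy between the separate, relaxed molecules of the two sides at ωB97M-V/def2-TZVP//B3LYP-D3(BJ)/def2-SVP in the gas phase that comes to 12.3 kcal/mol. The blind forecast of -7.0 kcal/mol for the reaction energy in electronic energy between the separate, relaxed molecules of the two sides at ωB97M-V/def2-TZVP//B3LYP-D3(BJ)/def2-SVP in the gas phase lies 19.3 kcal/mol under the calculated value.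

Now let us change the kind of energy and keep the saddle point. Zero-point energy is the vibrational energy that a molecule keeps even in its lowest state. Include it and you have a barrier of 22.7 kcal/mol in electronic energy with zero-point energy above the reactant at its lowest located minimum at ωB97M-V/def2-TZVP//B3LYP-D3(BJ)/def2-SVP in the gas phase. Next in line comes a barrier of 21.9 kcal/mol in enthalpy above the reactant at its lowest located minimum at ωB97M-V/def2-TZVP//B3LYP-D3(BJ)/def2-SVP in the gas phase. What about free energy? You get a barrier of 24.2 kcal/mol in free energy (harmonic, 1 atm) above the reactant at its lowest located minimum at ωB97M-V/def2-TZVP//B3LYP-D3(BJ)/def2-SVP in the gas phase. Change the treatment of the low modes and you reach a barrier of 23.7 kcal/mol in free energy (low modes after Grimme, 1 atm) above the reactant at its lowest located minimum at ωB97M-V/def2-TZVP//B3LYP-D3(BJ)/def2-SVP in the gas phase. The other standard state gives a barrier of 24.2 kcal/mol in free energy (harmonic, 1 M) above the reactant at its lowest located minimum at ωB97M-V/def2-TZVP//B3LYP-D3(BJ)/def2-SVP in the gas phase, and with the low modes treated it gives a barrier of 23.7 kcal/mol in free energy (low modes after Grimme, 1 M) above the reactant at its lowest located minimum at ωB97M-V/def2-TZVP//B3LYP-D3(BJ)/def2-SVP in the gas phase.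

Ask the same at the geometry's own level. Going from electronic energy to electronic energy with zero-point energy at B3LYP-D3(BJ)/def2-SVP in the gas phase moves the barrier, counted from the reactant at its lowest located minimum, by 0.8 kcal/mol, which counts as about the same. Then going from electronic energy to enthalpy at B3LYP-D3(BJ)/def2-SVP in the gas phase lowers the barrier, counted from the reactant at its lowest located minimum, by 1.6 kcal/mol. Then going from electronic energy to free energy (harmonic, 1 atm) at B3LYP-D3(BJ)/def2-SVP in the gas phase moves the barrier, counted from the reactant at its lowest located minimum, by 0.7 kcal/mol, which counts as about the same.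

What if you keep the geometries and change the method? On the geometries optimised at B3LYP-D3(BJ)/def2-SVP, the saddle point's and those of the minima on both sides, the barrier in electronic energy above the reactant at its lowest located minimum in the gas phase comes to 28.5 kcal/mol at B3LYP-D3(BJ)/def2-SVP, 24.7 kcal/mol at M06-2X/6-31G(d), 24.5 kcal/mol at ωB97X-D/def2-SVP, 24.3 kcal/mol at ωB97X-D/def2-TZVP and 23.5 kcal/mol at ωB97M-V/def2-TZVP. How far does each step away from the geometry's own level move the number? In electronic energy in the gas phase, the change from B3LYP-D3(BJ)/def2-SVP to M06-2X/6-31G(d)//B3LYP-D3(BJ)/def2-SVP lowers the barrier, counted from the reactant at its lowest located minimum, by 3.9 kcal/mol. Next, in electronic energy in the gas phase, the change from B3LYP-D3(BJ)/def2-SVP to ωB97X-D/def2-SVP//B3LYP-D3(BJ)/def2-SVP lowers the barrier, counted from the reactant at its lowest located minimum, by 4.0 kcal/mol. And with the triple-zeta basis, in electronic energy in the gas phase, the change from B3LYP-D3(BJ)/def2-SVP to ωB97X-D/def2-TZVP//B3LYP-D3(BJ)/def2-SVP lowers the barrier, counted from the reactant at its lowest located minimum, by 4.2 kcal/mol.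

Finally, surround the cation with a continuum. Going from the gas phase to a conductor-like polarizable continuum model of toluene at B3LYP-D3(BJ)/def2-SVP, in electronic energy, lowers the barrier, counted from the reactant at its lowest located minimum, by 2.8 kcal/mol. Staying with that solvent, going from the gas phase to the SMD (solvation model based on density) continuum model of toluene at B3LYP-D3(BJ)/def2-SVP, in electronic energy, lowers the barrier, counted from the reactant at its lowest located minimum, by 3.3 kcal/mol. Then the second solvent: going from the gas phase to a conductor-like polarizable continuum model of acetonitrile at B3LYP-D3(BJ)/def2-SVP, in electronic energy, lowers the barrier, counted from the reactant at its lowest located minimum, by 5.1 kcal/mol. And its other model? Going from the gas phase to the SMD (solvation model based on density) continuum model of acetonitrile at B3LYP-D3(BJ)/def2-SVP, in electronic energy, lowers the barrier, counted from the reactant at its lowest located minimum, by 6.2 kcal/mol.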